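Look at the two molecules before anything else. The first is `[H]/N=[CH:3]/N`: its carbon C3 carries the hydrogen H3, an amino group and an imine nitrogen. The second is `[H]/[N:1]=[CH:6]/[N:2]=[C:4]=C`: here C4 sits between a terminal methylene end and the nitrogen N2, N2 is joined to C6, and C6 is joined to the terminal imine nitrogen N1. With labels the whole step is `[H]/N=[CH:3]/N.[H]/[N:1]=[CH:6]/[N:2]=[C:4]=C>>[H]/N=[C:3](/N)[C:4](=C)/[N:2]=[CH:6]\[NH2:1]`.

Which bonds must change? C3-C4 forms and N1-H3 forms, while C3-H3 breaks. In the drawn structures C4-N2 drops to a single bond, C6-N2 rises to a double bond, and N1-C6 drops to a single bond. Count the atoms involved: H3, C3, C4, N2, C6 and N1. At the transition state these reacting atoms form a ring of six.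

What would you say with only the drawings in hand? A forecaster who saw no number reasoned that C4 should be ready to accept a new bond. It reasoned that C3, with its two nitrogen neighbours, could begin bonding to C4 at low cost. Taking H3 off C3 was expected to be the costly part, and N1 was expected to become a good acceptor only once density had run to it through N2 and C6. The forecaster concluded that the carbon-carbon bond would change before the hydrogen moves, and that the motion would fall into two stages. It expected a transition state in the middle of the path, with the cost of releasing H3 partly paid back by the new carbon-carbon bond.

Now walk along the path with me. Two conventions come beforehand. On energies: unless something else is named, an energy here is an electronic energy at B3LYP-D3(BJ)/def2-SVP in the gas phase, and a barrier is counted from the complex of the two partners. On the electronic descriptors: the charges are IAO charges and the bond orders are of Wiberg's kind, in the IAO basis.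

Where do the atoms stand on the reactant side of the climb? Keep your eye on the gap between C3 and C4 and on where H3 sits: 26% into the stretch of the path in which the bonds change, the electronic energy at B3LYP-D3(BJ)/def2-SVP in the gas phase stands at 19.3 kcal/mol above the complex of the two partners; C3-C4 is 2.42 Å long (bond order 0.06), N1-H3 is 1.74 Å long (0.09), C3-H3 is 1.10 Å long (0.80).

Next, where is the top? The calculation places it plainly: the transition state lies at 53% of the stretch of the path in which the bonds change. On that location, the blind forecast that the transition state would be central holds: judged by how far the bond changes have come, the transition state is central.

How high is it? The path's own summit is a barrier of 32.5 kcal/mol in electronic energy above the complex of the two partners at B3LYP-D3(BJ)/def2-SVP in the gas phase. A single-point energy on the same geometry yields a barrier of 37.9 kcal/mol in electronic energy above the complex of the two partners at ωB97M-V/def2-TZVP//B3LYP-D3(BJ)/def2-SVP in the gas phase. For the height, the blind forecast of 32.0 kcal/mol for the barrier in electronic energy above the complex of the two partners at B3LYP-D3(BJ)/def2-SVP in the gas phase lies 0.5 kcal/mol under the calculated value and counts as a hit.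

Do the bonds change one after the other? The blind forecast that C3-C4 would change before N1-H3 along the path stays open: the calculation does not settle it. And what about the form of the path as a whole? The forecast that the path would run in two stages does not hold: the path has a single stage.

Finally, go to the product end and look at the same three distances once again, asking which atom now owns H3: 99% into the stretch of the path in which the bonds change, the electronic energy at B3LYP-D3(BJ)/def2-SVP in the gas phase stands at 16.6 kcal/mol below the complex of the two partners; C3-C4 is 1.72 Å long (bond order 0.87), N1-H3 is 1.01 Å long (0.88), C3-H3 is 2.06 Å long (0.02).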